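The forecaster thought of the methoxy group before anything else. I write the whole step out so that the structures stand in front of me: `CO/[CH:3]=[CH:1]/[CH:2]=[CH2:5].O=C1NC(=O)[CH:9]=[CH:4]1>>CO[C@H:3]1[CH:1]=[CH:2][CH2:5][C@@H:4]2C(=O)NC(=O)[C@H:9]12`. As drawn, from left to right, this step is a Diels-Alder reaction. Partner A is `[CH2:5]=[CH:2]/[CH:1]=[CH:3]/OC`, which bears C1, C2, C3 and C5, and partner B is `O=C1[CH:4]=[CH:9]C(=O)N1`, which bears C4 and C9.

Now I read the labels. C3 bears the methoxy oxygen and is double-bonded to C1. C1 is joined by a single bond to C2. C2 is double-bonded to C5, a bare methylene end. C4 and C9 are the two alkene carbons of a five-membered ring, which also holds a nitrogen and two carbonyl groups. Two bonds form: C5-C4 and C3-C9. That closes a new six-membered ring through C3, C1, C2, C5, C4 and C9. In the product the double bond sits between C1 and C2. So C2-C1 gains double-bond character, while C5-C2, C1-C3 and C4-C9 each drop to a single bond. The transition state I am after is exo: the rest of the ring that holds C4 and C9 points away from C2 and C1. I commit to that reading and move on.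

The forecaster reasoned that the methoxy group would raise the highest occupied orbital of partner A. It reasoned that this group would push electron density toward C5. Partner B was thought to be an electron-poor alkene. C5-C4 should then be the shorter bond at the transition state, since it forms at the more nucleophilic end. C3-C9 should stay longer, since it forms at the substituted carbon. The forecaster judged the methoxy group a moderate donor, so the difference between the two should be clear yet short of extreme. The forecaster expected a strongly exothermic step from two new sigma bonds and a new ring. The transition state should then sit early, with both forming bonds still long against their final single-bond lengths. The barrier should fall in the range typical for activated partners of this kind.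

With those points in front of me I open the calculation. I start at the saddle point and take the bond at the methylene end. The optimised structure has C5-C4 measuring 2.10 Å at the transition state. The forecast of 2.15 Å for C5-C4 was 0.05 Å too long, which counts as a hit. I move to the bond at the methoxy carbon. There the same structure has C3-C9 measuring 2.51 Å. The forecast of 2.45 Å for C3-C9 was 0.06 Å too short, which counts as a hit. For scale I look at the finished ring, which has C5-C4 measuring 1.54 Å at the product end of the path and C3-C9 measuring 1.56 Å.

Bond orders come next. Bond orders are Wiberg bond orders in the IAO basis and charges are IAO charges, at B3LYP-D3(BJ)/def2-SVP. The two new contacts carry a bond order of 0.43 for C5-C4 at the transition state and a bond order of 0.22 for C3-C9. The old chain of partner A carries a bond order of 1.41 for C2-C1, a bond order of 1.42 for C5-C2 and a bond order of 1.43 for C1-C3. The alkene of partner B carries a bond order of 1.41 for C4-C9. On a common scale, C5-C4 stands at 44% of its change in bond order, and C3-C9 stands at 23% of its change in bond order. The two forming bonds have made 33% of their change in bond order on average. The blind forecast that the transition state would be early holds: the transition state is early.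

I want the shape of the path as well. Along the path the bonds change in one stage. Along the path C5-C4 changes before C3-C9. The pair of forming bonds comes with a synchronicity of 0.69 at the transition state.

Charge is my next question. Partner A has given up 0.23 e of charge at the transition state, and partner B has taken up 0.23 e of charge at the transition state. I track one atom on each side. In partner A I find C5 with a charge of -0.31 e at the reactant end of the path and C5 with a charge of -0.26 e at the transition state. In partner B I find C9 with a charge of -0.16 e at the reactant end of the path and C9 with a charge of -0.26 e at the transition state.

Then the frontier orbitals. Partner A has the HOMO of partner A at -5.7 eV at B3LYP-D3(BJ)/def2-SVP and the LUMO of partner A at -0.6 eV at B3LYP-D3(BJ)/def2-SVP. Partner B has the HOMO of partner B at -7.6 eV at B3LYP-D3(BJ)/def2-SVP and the LUMO of partner B at -2.9 eV at B3LYP-D3(BJ)/def2-SVP. The gap from the HOMO of partner A to the LUMO of partner B at B3LYP-D3(BJ)/def2-SVP, 2.8 eV, is smaller than the gap from the HOMO of partner B to the LUMO of partner A at B3LYP-D3(BJ)/def2-SVP, 7.0 eV.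

Now I need energies, and I fix their frame: the level is ωB97X-D/def2-SVP//B3LYP-D3(BJ)/def2-SVP in the gas phase, the energies are given in electronic energy and a barrier is counted from the separated molecules, unless something else is named. Bending each partner into its saddle-point shape has a price. The electronic distortion energy of partner A at B3LYP-D3(BJ)/def2-SVP in the gas phase, 19.5 kcal/mol, is larger than that of partner B, 10.2 kcal/mol. Against that price stands an electronic interaction energy of -23.8 kcal/mol between the two distorted partners at the transition state at B3LYP-D3(BJ)/def2-SVP in the gas phase.

I step back to the whole reaction. Its balance in the calculation is a -49.8 kcal/mol reaction energy at ωB97X-D/def2-SVP//B3LYP-D3(BJ)/def2-SVP in the gas phase, in electronic energy, between the separate, relaxed molecules of the two sides.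

Last comes the climb, and I take two values for it. One is a barrier of 6.0 kcal/mol at B3LYP-D3(BJ)/def2-SVP in the gas phase, in electronic energy, above the separated molecules. The other, the one I commit to, is a barrier of 10.3 kcal/mol at ωB97X-D/def2-SVP//B3LYP-D3(BJ)/def2-SVP in the gas phase, in electronic energy, above the separated molecules. The blind forecast of 12.0 kcal/mol for the barrier in electronic energy above the separated molecules at ωB97X-D/def2-SVP//B3LYP-D3(BJ)/def2-SVP in the gas phase was 1.7 kcal/mol too high, which counts as a hit. With the geometries unchanged, a better level, ωB97M-V/def2-TZVP, gives this step a barrier of 14.3 kcal/mol and a reaction energy of -43.7 kcal/mol.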